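Step as drawn: `[CH:7]#[N+:1][S-:5].c1cc([C:3]2=[CH:9]CCC2)ccn1>>c1cc([C@@:3]23CCC[C@@H:9]2[S:5][N:1]=[CH:7]3)ccn1`. On the alkene side, C3 carries the pyridine ring, bonded through the ring carbon opposite the nitrogen, while C9 carries one hydrogen. Both C3 and C9 belong to a five-membered carbocycle, and each has a ring methylene as a neighbour. On the other partner, C7 carries one hydrogen and is triple-bonded to N1. N1 bears the formal plus charge, and S5, at the far end, bears the formal minus.

Reading across the arrow, two bonds form: C7-C3 and S5-C9. C3-C9 drops to a single bond. C7-N1 is drawn triple on the left and double on the right. The product has a new five-membered ring of C3, C7, N1, S5 and C9, fused to the carbocycle along C3-C9, and C3 now holds the pyridine ring and C7 together.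

The step drawn here, read from left to right, is a 1,3-dipolar cycloaddition of a nitrile sulfide to an alkene.

The saddle point and the minima on both sides were optimised at B3LYP-D3(BJ)/def2-SVP in the gas phase. Each of the three other levels here is a single point on those optimised structures. Open questions for me: how high is the barrier at the level of the geometry? What does each other level do to it? How large is the reaction energy at each level?

Convention for these notes: unless something else is named, an energy here is an electronic energy at B3LYP-D3(BJ)/def2-SVP in the gas phase, and a barrier is counted from the separated molecules.

Shifts come first, and I take the levels in one fixed order: B3LYP/6-31G(d), then B3LYP-D3(BJ)/6-31G(d), then M06-2X/def2-TZVP. For the opening entry on that list, in electronic energy in the gas phase, the change from B3LYP-D3(BJ)/def2-SVP to B3LYP/6-31G(d)//B3LYP-D3(BJ)/def2-SVP raises the barrier, counted from the separated molecules, by 10.3 kcal/mol. Turning to the second entry, in electronic energy in the gas phase, the change from B3LYP-D3(BJ)/def2-SVP to B3LYP-D3(BJ)/6-31G(d)//B3LYP-D3(BJ)/def2-SVP moves the barrier, counted from the separated molecules, by 0.2 kcal/mol, which counts as about the same. For the third, in electronic energy in the gas phase, the change from B3LYP-D3(BJ)/def2-SVP to M06-2X/def2-TZVP//B3LYP-D3(BJ)/def2-SVP raises the barrier, counted from the separated molecules, by 5.7 kcal/mol.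

Now the barriers themselves, beginning from the level of the geometry, where the saddle point stands at a barrier of 2.7 kcal/mol in electronic energy above the separated molecules at B3LYP-D3(BJ)/def2-SVP in the gas phase. The list continues with a barrier of 13.0 kcal/mol in electronic energy above the separated molecules at B3LYP/6-31G(d)//B3LYP-D3(BJ)/def2-SVP in the gas phase. Next on it comes a barrier of 2.9 kcal/mol in electronic energy above the separated molecules at B3LYP-D3(BJ)/6-31G(d)//B3LYP-D3(BJ)/def2-SVP in the gas phase. The calculation closes the list with a barrier of 8.4 kcal/mol in electronic energy above the separated molecules at M06-2X/def2-TZVP//B3LYP-D3(BJ)/def2-SVP in the gas phase.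

Now the reaction energies, in the same order. For the level of the geometry, the step has a reaction energy of -43.7 kcal/mol in electronic energy between the separate, relaxed molecules of the two sides at B3LYP-D3(BJ)/def2-SVP in the gas phase. Next I note down a reaction energy of -34.8 kcal/mol in electronic energy between the separate, relaxed molecules of the two sides at B3LYP/6-31G(d)//B3LYP-D3(BJ)/def2-SVP in the gas phase. Then comes a reaction energy of -45.2 kcal/mol in electronic energy between the separate, relaxed molecules of the two sides at B3LYP-D3(BJ)/6-31G(d)//B3LYP-D3(BJ)/def2-SVP in the gas phase. The entry that closes these notes is a reaction energy of -45.7 kcal/mol in electronic energy between the separate, relaxed molecules of the two sides at M06-2X/def2-TZVP//B3LYP-D3(BJ)/def2-SVP in the gas phase.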